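`C1C[C@H:9]2[N:5]=[N:2][C@@H:6]1[CH:7]=[N:8]2>>C1C[CH:9]=[N:8][CH:7]=[CH:6]1.[N:2]#[N:5]`

`c1ccc(C[C@@H]2C[C@@H:6]3[CH:7]=[N:8][C@H:9]2[N:5]=[N:2]3)cc1>>c1ccc(C[C@@H]2C[CH:6]=[CH:7][N:8]=[CH:9]2)cc1.[N:2]#[N:5]`

Taken from left to right as drawn, each of the two reactions is a retro-Diels-Alder loss of dinitrogen from the bridged adduct of an azine and an alkene or allene.

The two structures differ in a single place: where the hydrogen member has a hydrogen on a ring carbon, the benzyl member has a benzyl group, a methylene carrying a phenyl ring. On the left-hand side of each reaction stands one bicyclic molecule: a six-membered ring of five carbons and one nitrogen, spanned across two of its carbons by a bridge of two nitrogens. The bridge runs from C6 through N2 and N5 to C9, with a double bond between N2 and N5, and a second double bond joins C7 to N8. On the right-hand side stand two molecules: dinitrogen, made of N2 and N5, and the six-membered ring with its bridge gone. Two bonds break, C6-N2 and N5-C9. The right-hand side has double bonds at C6-C7 and C9-N8 that the left-hand side lacks, and N2-N5 is a triple bond there. N8-C7 drops to a single bond. In the benzyl member, the group stands on the ring carbon bonded to C9, on both sides of the arrow. That carbon is outside the set of atoms whose bonds change: it is next to C9, and a ring methylene separates it from C6.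

In the solvent model no structure is relaxed again: reactants and products stand as optimised in the gas phase; one definition serves both members: right-hand side less left-hand side, taken between the separate, relaxed molecules of the two sides; reaction energies are ranked with their signs, the more negative being the lower, and not ranked at 1.0 kcal/mol or less apart; the four reaction energies are electronic energies, computed at B3LYP-D3(BJ)/def2-SVP.

The hydrogen member's reaction energy in the gas phase amounts to -30.2 kcal/mol, the benzyl member's to -29.1 kcal/mol; the hydrogen member's reaction energy is the lower of the two, by 1.1 kcal/mol.

Taken in a conductor-like polarizable continuum model of acetonitrile, the reaction energy is -27.3 kcal/mol in the hydrogen member's case and -26.5 kcal/mol in the benzyl member's; neither is named as the lower, since 0.8 kcal/mol is too close to call.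

The difference, the benzyl member's reaction energy less the hydrogen member's, is itself a reaction energy: that of a formal exchange, the benzyl member's reaction run forwards and the hydrogen member's run backwards.

As the medium changes, the hydrogen member's reaction energy shifts by +2.9 kcal/mol, the benzyl member's by +2.6 kcal/mol; with its sign, the difference is +1.1 kcal/mol before and +0.8 kcal/mol after the change, 0.3 kcal/mol apart.

From 385 reactions of this class 416 pairs were formed and counted: signs aside, the median is 2.4 kcal/mol for a reaction energy's shift and 0.3 kcal/mol for a difference's change, and 0.7 kcal/mol bounds the change in eight pairs out of ten; for the 191 pairs that can be ranked in the gas phase, the ranking in the conductor-like model of acetonitrile is the same in 157, reversed in none and too close to call in 34; this pair is one of the pairs counted for the class.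

If a pair is a new one of this class, take the difference in the conductor-like model of acetonitrile to be its value in the gas phase: within 0.7 kcal/mol of that value eight times out of ten; in 157 of the 191 ranked pairs the lower member stays the same; a difference changes by 0.3 kcal/mol in the median, a reaction energy on its own shifts by 2.4 kcal/mol: at least twice as much; the accuracy of the continuum model is not what these counts test.

This pair's own difference changes by 0.3 kcal/mol between the two settings, within the rule's 0.7 kcal/mol; in the gas phase the lower reaction energy belongs to the hydrogen member; in the conductor-like model of acetonitrile the call is too close.

How often such an estimate holds was counted on some computed cases of the class; for further cases it may hold less often.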